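`COC(=O)C[SiH2:6][N:8](C)[C:1](C)=[O:7]`

A: Si6 carries two hydrogens and a methylene group leading to the methyl ester. N8 carries a methyl group and C1, and C1 carries a methyl group and a double bond to O7.

B: Write out the step.

A: `COC(=O)C[SiH2:6][N:8](C)[C:1](C)=[O:7]>>COC(=O)C[SiH2:6][O:7]/[C:1](C)=[N:8]/C`

B: What class is that?

A: The step drawn here, read from left to right, is a 1,3-shift of a silyl group from nitrogen to oxygen.

B: Which bonds change?

A: Si6-O7 forms and Si6-N8 breaks. As drawn, C1-O7 drops to a single bond and N8-C1 rises to a double bond.

B: What would one expect from the structures alone?

A: The forecaster pictured Si6 bridging N8 and O7. It reasoned that silicon would tolerate that hypercoordination. The forecaster thought O7 would be nucleophilic and Si6 electrophilic. It concluded that these features would ease the climb.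

B: And the energy of the whole step?

A: The forecaster reasoned that leaving the amide form would cost energy. It expected silicon to bind oxygen more strongly than nitrogen. It concluded that the oxygen-bound product would lie slightly below the reactant.

B: Then we need energies.

A: For what comes now, here the level is ωB97M-V/def2-TZVP//B3LYP-D3(BJ)/def2-SVP in the gas phase, energies are told in electronic energy and a barrier is measured from the reactant at its lowest located minimum, save where something else is named.

B: How high is the saddle point?

A: The calculation finds a 10.9 kcal/mol barrier above the reactant at its lowest located minimum, in electronic energy at ωB97M-V/def2-TZVP//B3LYP-D3(BJ)/def2-SVP in the gas phase. The blind forecast of 22.0 kcal/mol for the barrier in electronic energy above the reactant at its lowest located minimum at ωB97M-V/def2-TZVP//B3LYP-D3(BJ)/def2-SVP in the gas phase turned out 11.1 kcal/mol too high.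

B: From where else can the count start?

A: The path has its own end, with a 10.9 kcal/mol barrier above the minimum at the reactant end of the path, in electronic energy at ωB97M-V/def2-TZVP//B3LYP-D3(BJ)/def2-SVP in the gas phase.

B: And with the same geometries at other levels?

A: Keeping the structures of the saddle point and of the minima on both sides as B3LYP-D3(BJ)/def2-SVP gave them, the barrier in electronic energy above the reactant at its lowest located minimum in the gas phase is 13.0 kcal/mol at B3LYP-D3(BJ)/def2-SVP, 10.9 kcal/mol at B3LYP/6-31G(d), 11.8 kcal/mol at M06-2X/def2-TZVP, 11.6 kcal/mol at PBE0-D3(BJ)/def2-SVP and 10.9 kcal/mol at ωB97M-V/def2-TZVP.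

B: Take the shifts one by one.

A: In electronic energy in the gas phase, the change from B3LYP-D3(BJ)/def2-SVP to M06-2X/def2-TZVP//B3LYP-D3(BJ)/def2-SVP lowers the barrier, counted from the reactant at its lowest located minimum, by 1.2 kcal/mol.

B: The next?

A: In electronic energy in the gas phase, the change from B3LYP-D3(BJ)/def2-SVP to PBE0-D3(BJ)/def2-SVP//B3LYP-D3(BJ)/def2-SVP lowers the barrier, counted from the reactant at its lowest located minimum, by 1.4 kcal/mol.

B: And the third?

A: In electronic energy in the gas phase, the change from B3LYP-D3(BJ)/def2-SVP to B3LYP/6-31G(d)//B3LYP-D3(BJ)/def2-SVP lowers the barrier, counted from the reactant at its lowest located minimum, by 2.1 kcal/mol.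

B: What do the continuum media do?

A: Acetonitrile first: the barrier, counted from the reactant at its lowest located minimum, moves by 0.9 kcal/mol on the way from the gas phase into a conductor-like polarizable continuum model of acetonitrile, at B3LYP-D3(BJ)/def2-SVP, in electronic energy: the two values count as about the same. With the second model, the barrier, counted from the reactant at its lowest located minimum, moves by 0.6 kcal/mol on the way from the gas phase into the SMD (solvation model based on density) continuum model of acetonitrile, at B3LYP-D3(BJ)/def2-SVP, in electronic energy: the two values count as about the same.

B: And toluene?

A: Here the barrier, counted from the reactant at its lowest located minimum, moves by 0.5 kcal/mol on the way from the gas phase into a conductor-like polarizable continuum model of toluene, at B3LYP-D3(BJ)/def2-SVP, in electronic energy: the two values count as about the same. Likewise, the barrier, counted from the reactant at its lowest located minimum, moves by 0.4 kcal/mol on the way from the gas phase into the SMD (solvation model based on density) continuum model of toluene, at B3LYP-D3(BJ)/def2-SVP, in electronic energy: the two values count as about the same.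

B: Where does the step lead?

A: The path ends with a reaction energy of 2.3 kcal/mol between the minima at the two ends of the path, in electronic energy at ωB97M-V/def2-TZVP//B3LYP-D3(BJ)/def2-SVP in the gas phase. The two species show a reaction energy of 2.3 kcal/mol between the reactant and the product, each at its lowest located minimum, in electronic energy at ωB97M-V/def2-TZVP//B3LYP-D3(BJ)/def2-SVP in the gas phase. The geometry's own level gives a reaction energy of 3.6 kcal/mol between the minima at the two ends of the path, in electronic energy at B3LYP-D3(BJ)/def2-SVP in the gas phase. The blind forecast of -3.0 kcal/mol for the reaction energy in electronic energy between the reactant and the product, each at its lowest located minimum at ωB97M-V/def2-TZVP//B3LYP-D3(BJ)/def2-SVP in the gas phase turned out 5.3 kcal/mol too low.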